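`C[Si](C)(C)C[N+:6]([C-:9](C)[CH:2]=[CH2:1])=[CH2:7]`

A: Both reactions share one reacting chain. C7 is a methylene end, doubly bonded to the cationic N6. N6 is also bonded to C9, which carries a methyl group and the formal negative charge, and C9 is joined to the vinyl unit C2-C1. Here they are as drawn: `C[Si](C)(C)C[N+:6]([C-:9](C)[CH:2]=[CH2:1])=[CH2:7]>>C[Si](C)(C)C[N:6]1[C:9](C)=[CH:2][CH2:1][CH2:7]1` and `C[C-:9]([CH:2]=[CH2:1])[N+:6](c1cc(F)cc(F)c1)=[CH2:7]>>C[C:9]1=[CH:2][CH2:1][CH2:7][N:6]1c1cc(F)cc(F)c1`.

B: Which bonds change in the drawing?

A: One bond forms, C7-C1. In the same step, C9-C2 rises to a double bond, N6-C7 drops to a single bond and C2-C1 drops to a single bond. Each product contains a five-membered ring.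

B: And what differs between the two?

A: One group, the one on N6. The (trimethylsilyl)methyl group joins N6 through a methylene carbon, and that carbon bears a silicon atom with three methyl groups. The 3,5-difluorophenyl group joins N6 through a carbon of a six-membered ring with two fluorine atoms on it. N6 is bonded to C7, an end of the new bond. The change therefore sits next to a bond-forming atom, and it is two bonds away from C1 once the ring has closed.

B: That leaves three open questions. How high is the barrier in each member? What does each transition state look like? Where does each step end?

A: Start with the barrier. Here the level is ωB97M-V/def2-TZVP//B3LYP-D3(BJ)/def2-SVP in the gas phase, energies are told in electronic energy and a barrier is measured from the reactant at its lowest located minimum, save where something else is named. In the calculation, going from the (trimethylsilyl)methyl member to the 3,5-difluorophenyl member lowers the barrier in electronic energy above the reactant at its lowest located minimum at ωB97M-V/def2-TZVP//B3LYP-D3(BJ)/def2-SVP in the gas phase by 2.3 kcal/mol, from 11.3 kcal/mol to 9.0 kcal/mol.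

B: Now the transition states. Where on the path does each one stand?

A: The charges are IAO charges and the bond orders are of Wiberg's kind, in the IAO basis, at B3LYP-D3(BJ)/def2-SVP. As for the position, the transition state is early in both members.

B: The group stands nearest to C7. How far has C7-C1 come in each member, and what charge does C7 carry?

A: The two members are about the same in the share of its change in bond order that C7-C1 has made and the charge on C7, all at the transition state.

B: What about C1, the other end of the new bond?

A: The optimised structures have a charge of -0.36 e on C1 at the transition state of the (trimethylsilyl)methyl member and a charge of -0.34 e on C1 at the transition state of the 3,5-difluorophenyl member.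

B: And the products, once the ring has closed?

A: The reaction energy in electronic energy between the reactant and the product, each at its lowest located minimum at ωB97M-V/def2-TZVP//B3LYP-D3(BJ)/def2-SVP in the gas phase for the 3,5-difluorophenyl member, -50.0 kcal/mol, is lower than that for the (trimethylsilyl)methyl member, -43.5 kcal/mol.

B: Is there a second pair of barriers to set beside the first?

A: The calculation also has that the barrier in electronic energy above the reactant at its lowest located minimum at B3LYP-D3(BJ)/def2-SVP in the gas phase for the 3,5-difluorophenyl member, 10.4 kcal/mol, is lower than that for the (trimethylsilyl)methyl member, 12.9 kcal/mol.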